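Question: for the step `C[C:4](C[CH:1]=O)=[C:9](N)N>>C[C@@:4]1([CH:9](N)N)C[C:1]1=O`, how high is the barrier, and how much does that number move when the level of theory is changed while the geometries are kept?

Start with the structures as drawn. In the reactant `C[C:4](C[CH:1]=O)=[C:9](N)N`, C1 is the carbon of an aldehyde group and carries H1 and the carbonyl oxygen. One methylene group links C1 to C4. C4 bears a methyl group and is drawn with a double bond to C9, and C9 carries two amino groups. In the product `C[C@@:4]1([CH:9](N)N)C[C:1]1=O`, C4 and C1 are joined, so a three-membered ring closes from C4, the methylene carbon and C1, with the carbonyl oxygen still on C1. C9 now stands outside that ring and holds the former H1 beside its two amino groups.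

Four bonds must therefore change. C1-H1 breaks. C9-H1 forms. C4-C1 forms. C9-C4 drops to a single bond. At the saddle point the reacting atoms C1, H1, C9 and C4 form a ring of four atoms.

What does it cost to bring the hydrogen across while the carbon-carbon bond closes? For the energies a convention is needed: the level is B3LYP-D3(BJ)/def2-SVP in the gas phase and the energies are given in electronic energy, unless something else is named; a barrier is counted from the minimum at the reactant end of the path. On its own geometries the calculation gives a 65.2 kcal/mol barrier in electronic energy above the minimum at the reactant end of the path at B3LYP-D3(BJ)/def2-SVP in the gas phase. For the product side it gives a reaction energy of 28.7 kcal/mol in electronic energy between the minima at the two ends of the path at B3LYP-D3(BJ)/def2-SVP in the gas phase.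

What remains of these numbers at the other levels? Take the same functional without its dispersion term as the next case. Here the calculation gives a 65.2 kcal/mol barrier in electronic energy above the minimum at the reactant end of the path at B3LYP/def2-SVP//B3LYP-D3(BJ)/def2-SVP in the gas phase, and going from B3LYP-D3(BJ)/def2-SVP to B3LYP/def2-SVP//B3LYP-D3(BJ)/def2-SVP, in electronic energy in the gas phase, moves the barrier, counted from the minimum at the reactant end of the path, by 0.0 kcal/mol, which counts as about the same. The reaction energy comes out as a reaction energy of 28.7 kcal/mol in electronic energy between the minima at the two ends of the path at B3LYP/def2-SVP//B3LYP-D3(BJ)/def2-SVP in the gas phase.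

Then comes the other functional with the other basis set. The calculation gives a 66.7 kcal/mol barrier in electronic energy above the minimum at the reactant end of the path at M06-2X/def2-TZVP//B3LYP-D3(BJ)/def2-SVP in the gas phase, beside a reaction energy of 25.1 kcal/mol in electronic energy between the minima at the two ends of the path at M06-2X/def2-TZVP//B3LYP-D3(BJ)/def2-SVP in the gas phase. As for the shift, going from B3LYP-D3(BJ)/def2-SVP to M06-2X/def2-TZVP//B3LYP-D3(BJ)/def2-SVP, in electronic energy in the gas phase, raises the barrier, counted from the minimum at the reactant end of the path, by 1.5 kcal/mol.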